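`Fc1ccc([C:2]([CH:9]=[CH2:3])=[CH2:6])cc1.C[C:8]#[C:1]C#N>>C[C:8]1=[C:1](C#N)[CH2:6][C:2](c2ccc(F)cc2)=[CH:9][CH2:3]1`

`F[C:2]([CH:9]=[CH2:3])=[CH2:6].C[C:8]#[C:1]C#N>>C[C:8]1=[C:1](C#N)[CH2:6][C:2](F)=[CH:9][CH2:3]1`

Read from left to right, both reactions drawn here are of one class: each is a Diels-Alder reaction with an alkyne as the dienophile.

The 4-fluorophenyl member and the fluoro member share the same alkyne and the same four-carbon diene chain. The alkyne carbons are C8, which carries a methyl group, and C1, which carries a cyano group. The diene chain runs C6-C2-C9-C3, with double bonds C2-C6 and C3-C9 joined by the single bond C2-C9; C6 and C3 are its methylene ends, and C9 carries one hydrogen. In each reaction two bonds form: C3-C8 joins one diene end to the methyl-bearing alkyne carbon, and C6-C1 joins the other end to the cyano-bearing alkyne carbon. No bond breaks. C2-C9 rises to a double bond, C3-C9 and C2-C6 drop to single bonds, and C8-C1 goes from a triple bond to a double bond. The one group that is changed sits on C2, an inner carbon of the diene chain, which forms no new bond itself and stands next to C6, an atom that does. In the 4-fluorophenyl member, C2 carries a benzene ring with a fluorine atom opposite the point of attachment; in the fluoro member, C2 carries a fluorine atom directly. Each product is a six-membered carbon ring in the order C1, C6, C2, C9, C3, C8, with double bonds C8-C1 and C2-C9. The methylene carbon C6 stands between the cyano-bearing C1 and the substituted C2.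

No structure is optimised anew for either level: the geometries are those of B3LYP-D3(BJ)/def2-SVP; the numbers compared are electronic energies in the gas phase; gaps of 1.0 kcal/mol or less are left uncalled; both members' barriers are counted from the separated molecules. The 4-fluorophenyl member comes to a barrier of 24.2 kcal/mol at B3LYP/def2-SVP, the fluoro member to one of 27.6 kcal/mol: the 4-fluorophenyl member has the lower barrier, by 3.4 kcal/mol. At B3LYP-D3(BJ)/def2-SVP, the 4-fluorophenyl member has a barrier of 15.4 kcal/mol and the fluoro member one of 19.4 kcal/mol; between the two lies a gap of 4.0 kcal/mol, the 4-fluorophenyl member being the lower. Set against B3LYP/def2-SVP, B3LYP-D3(BJ)/def2-SVP moves the 4-fluorophenyl member's barrier by -8.8 kcal/mol and the fluoro member's by -8.2 kcal/mol: the gap (the fluoro member's barrier less the 4-fluorophenyl member's) goes from +3.4 kcal/mol to +4.0 kcal/mol and so moves by 0.6 kcal/mol. Among 215 counted pairs that 239 reactions of the class form, a gap moves by 0.4 kcal/mol in the median where a barrier moves by 8.9 kcal/mol (sizes alone), and by 1.2 kcal/mol or less in eight pairs of ten; of the 133 pairs with a called gap at B3LYP/def2-SVP the order is the same at B3LYP-D3(BJ)/def2-SVP for 114, the other way round for none and too close to call for 19; the class's count takes in this pair too. When a further pair of the class is taken up, the gap at B3LYP-D3(BJ)/def2-SVP is usually found within 1.2 kcal/mol of the gap at B3LYP/def2-SVP; a single barrier is another matter: its median move, 8.9 kcal/mol, is at least twice the gap's, 0.4 kcal/mol; the 1.2 kcal/mol comes from the spread of the gaps' moves and says nothing of the error of either level. The gap of this pair moves by 0.6 kcal/mol, which lies within the 1.2 kcal/mol that covers eight cases of ten; and the order stands: the lower barrier is the 4-fluorophenyl member's at B3LYP/def2-SVP and at B3LYP-D3(BJ)/def2-SVP.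

How often such an estimate holds was counted on some computed cases of the class; for further cases it may hold less often.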